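Before any energy is trusted, what do the drawn structures themselves say? The furan `Br[c:3]1o[cH:7][cH:4][cH:6]1` carries bromine on C3, a ring carbon next to the ring oxygen; C7, on the other side of that oxygen, carries only hydrogen. The aldehyde `C1CC1[CH:9]=[O:5]` has a cyclopropyl ring on its carbonyl carbon C9, and O5 is the carbonyl oxygen. In the product `Br[C@:3]12O[C@H:7]([CH:4]=[CH:6]1)[O:5][C@@H:9]2C1CC1` C3 is joined to C9 and C7 to O5, so two bonds form: C3-C9 forms and C7-O5 forms. Inside the old furan, C3-C6 drops to a single bond, C4-C7 drops to a single bond, and C6-C4 rises to a double bond. The carbonyl bond C9-O5 drops to a single bond. At the saddle point the reacting atoms form a ring of six atoms, and the approach is endo.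

What has to be fixed before a barrier can be quoted at all? The convention comes first: the level is B3LYP-D3(BJ)/def2-SVP in the gas phase and the energies are given in electronic energy, unless something else is named; a barrier is counted from the separated molecules. The saddle point and the minima on both sides were optimised there, and every other level is a single point on those geometries.

How much does the number depend on the level that is named beside it? Take the same functional with its dispersion term left out: set against B3LYP-D3(BJ)/def2-SVP, B3LYP/def2-SVP//B3LYP-D3(BJ)/def2-SVP raises the barrier, counted from the separated molecules, by 7.7 kcal/mol, both in electronic energy in the gas phase. What does another hybrid with the same correction and basis set do? Here, set against B3LYP-D3(BJ)/def2-SVP, PBE0-D3(BJ)/def2-SVP//B3LYP-D3(BJ)/def2-SVP lowers the barrier, counted from the separated molecules, by 3.6 kcal/mol, both in electronic energy in the gas phase. Next comes a range-separated level in the same basis set: set against B3LYP-D3(BJ)/def2-SVP, ωB97X-D/def2-SVP//B3LYP-D3(BJ)/def2-SVP raises the barrier, counted from the separated molecules, by 1.3 kcal/mol, both in electronic energy in the gas phase. And with the triple-zeta basis set, set against B3LYP-D3(BJ)/def2-SVP, ωB97M-V/def2-TZVP//B3LYP-D3(BJ)/def2-SVP moves the barrier, counted from the separated molecules, by 0.9 kcal/mol, which counts as about the same, both in electronic energy in the gas phase.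

Which barriers stand behind these shifts? At the geometry's own level the calculation finds a barrier of 25.9 kcal/mol in electronic energy above the separated molecules at B3LYP-D3(BJ)/def2-SVP in the gas phase. The single points then give, in the same order, a barrier of 33.6 kcal/mol in electronic energy above the separated molecules at B3LYP/def2-SVP//B3LYP-D3(BJ)/def2-SVP in the gas phase. The next entry is a barrier of 22.3 kcal/mol in electronic energy above the separated molecules at PBE0-D3(BJ)/def2-SVP//B3LYP-D3(BJ)/def2-SVP in the gas phase. After it stands a barrier of 27.2 kcal/mol in electronic energy above the separated molecules at ωB97X-D/def2-SVP//B3LYP-D3(BJ)/def2-SVP in the gas phase. The series closes with a barrier of 26.7 kcal/mol in electronic energy above the separated molecules at ωB97M-V/def2-TZVP//B3LYP-D3(BJ)/def2-SVP in the gas phase.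

What of the product side, asked of the same levels? The geometry's own level yields a reaction energy in electronic energy between the separate, relaxed molecules of the two sides at B3LYP-D3(BJ)/def2-SVP in the gas phase that comes to 6.9 kcal/mol. Its dispersion-free counterpart has a reaction energy in electronic energy between the separate, relaxed molecules of the two sides at B3LYP/def2-SVP//B3LYP-D3(BJ)/def2-SVP in the gas phase that comes to 14.7 kcal/mol. The third level returns a reaction energy in electronic energy between the separate, relaxed molecules of the two sides at PBE0-D3(BJ)/def2-SVP//B3LYP-D3(BJ)/def2-SVP in the gas phase that comes to -0.6 kcal/mol. Then there is a reaction energy in electronic energy between the separate, relaxed molecules of the two sides at ωB97X-D/def2-SVP//B3LYP-D3(BJ)/def2-SVP in the gas phase that comes to 2.8 kcal/mol. The remaining single point has a reaction energy in electronic energy between the separate, relaxed molecules of the two sides at ωB97M-V/def2-TZVP//B3LYP-D3(BJ)/def2-SVP in the gas phase that comes to 1.6 kcal/mol.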